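I start from the drawing. The step in front of me is `[H]/[N:2]=[N+:7](/CN)[CH2-:9].C=[CH:6]C>>C=[C:6](C)[NH:2][N:7](CN)[CH3:9]`.

On the left stands a chain of three atoms: N2, N7, C9. N2 carries one hydrogen and a double bond to N7. N7 carries the formal positive charge and an aminomethyl group. C9 is a methylene end with the formal negative charge. The partner is propene. Its reacting atom is C6, the middle carbon. C6 carries a methyl group, H6 and a double bond to a methylene end. So H6 is a hydrogen on an alkene carbon.

Now I read the right side. The former H6 stands on C9, and C9 has become a methyl group on N7. N2 is bonded to C6 and keeps its own hydrogen. The carbon-carbon double bond at C6 is still drawn. So two bonds form: C9-H6 and N2-C6. One breaks: C6-H6. N7-N2 drops to a single bond. The formal charges are gone from the drawing. I trace the reacting atoms round: N2, N7, C9, H6, C6, and back to N2. At the transition state they form a ring of five atoms.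

Three things are open. Where on the path does the transition state lie? How high is it? Do the bonds change together or one after the other?

I need a yardstick for energies and for bonds. Barriers are counted from the complex of the two partners; unless something else is named they are given in electronic energy, in the gas phase, at B3LYP-D3(BJ)/def2-SVP. By bond order is meant the Wiberg bond order in the IAO basis.

I walk from the reactant end. I keep my eye on three distances and stay with them: C9 to H6, N2 to C6, and C6 to H6. 3% into the stretch of the path in which the bonds change, the electronic energy at B3LYP-D3(BJ)/def2-SVP in the gas phase stands at 15.1 kcal/mol above the complex of the two partners; C9-H6 is 1.97 Å long (bond order 0.05), N2-C6 is 2.43 Å long (0.07), C6-H6 is 1.09 Å long (0.89).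

Next I go to the top of the climb. Where does it stand? The transition state lies at 51% of the stretch of the path in which the bonds change. How high is it? Here I have a barrier in electronic energy above the complex of the two partners at B3LYP-D3(BJ)/def2-SVP in the gas phase that comes to 37.8 kcal/mol. Beside it stands a barrier in electronic energy above the complex of the two partners at ωB97M-V/def2-TZVP//B3LYP-D3(BJ)/def2-SVP in the gas phase that comes to 41.8 kcal/mol.

Now I place that saddle point between the two ends of the change. Judged by how far the bond changes have come, the transition state is central. Is there a second stage to look for? The path runs in one stage.

That leaves the sequence of the bonds. I take them one by one. C9-H6 is half changed at 53% of the stretch of the path in which the bonds change; N2-C6 is half changed at 54% of that stretch; C6-H6 is half changed at 53% of that stretch. For the two new bonds, N2-C6 and C9-H6 are about equally far along at the transition state.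

I go past the top and return to my three distances. I want to see where H6 stands now, and what lies between N2 and C6. 97% into the stretch of the path in which the bonds change, the electronic energy at B3LYP-D3(BJ)/def2-SVP in the gas phase stands at 9.8 kcal/mol below the complex of the two partners; C9-H6 is 1.10 Å long (bond order 0.93), N2-C6 is 1.63 Å long (0.95), C6-H6 is 2.15 Å long (0.02). The point at 97% of that stretch is not the path's end: its energy stands 19.5 kcal/mol above the minimum at the product end of the path. The calculation gives a reaction energy in electronic energy between the minima at the two ends of the path at B3LYP-D3(BJ)/def2-SVP in the gas phase that comes to -29.3 kcal/mol.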